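In `C[N:4](C)C` three methyl groups sit on N4, and that nitrogen carries no formal charge. In `Fc1ccc([CH2:8][Br:7])cc1` C8 is a methylene carbon with two neighbours besides its hydrogens: Br7 and a benzene ring, which bears a fluorine atom at the para position. The step as drawn is `C[N:4](C)C.Fc1ccc([CH2:8][Br:7])cc1>>C[N+:4](C)(C)[CH2:8]c1ccc(F)cc1.[Br-:7]`. The step drawn here, read from left to right, is a Menshutkin reaction (an amine with an alkyl halide). N4-C8 forms and C8-Br7 breaks, so N4 ends up with four carbon neighbours and a positive formal charge, while Br7 leaves as an anion. N4 thus bonds to the carbon that carried Br7, and the ring and the fluorine atom take no part in the bonds that change.

From these structures the forecaster reasoned that the lone pair on N4 would attack C8 from the side opposite Br7. The forecaster pictured a single bimolecular substitution, with the complex of the two partners rising smoothly over one saddle and falling to the ion pair. Bond making and bond breaking were expected to be concerted, so neither change should clearly precede the other. The forecaster argued that the polar medium would bring the products roughly level with the complex, so the transition state should lie central. The forecaster judged the height of the barrier from the pairing of a tertiary amine with a benzylic bromide in a polar medium.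

For the path itself, the level is B3LYP-D3(BJ)/ma-def2-SVP (with p functions on hydrogen) in a conductor-like polarizable continuum model of acetonitrile and the energies are given in electronic energy, unless something else is named; a barrier is counted from the complex of the two partners; the geometries were optimised in that medium too. The bond orders are of Wiberg's kind, in the IAO basis and the charges are IAO charges. The atoms to watch are N4, C8 and Br7: at 26% of the stretch of the path in which the bonds change the electronic energy at B3LYP-D3(BJ)/ma-def2-SVP (with p functions on hydrogen) in a conductor-like polarizable continuum model of acetonitrile is 3.8 kcal/mol above the complex of the two partners, with N4-C8 at 2.50 Å (bond order 0.15), C8-Br7 at 2.35 Å (0.59). Where does the saddle point lie? The transition state lies at 32% of the stretch of the path in which the bonds change. The blind forecast that the transition state would be central does not hold: judged by how far the bond changes have come, the transition state is early. For the saddle point the calculation gives a barrier in electronic energy above the complex of the two partners at B3LYP-D3(BJ)/ma-def2-SVP (with p functions on hydrogen) in a conductor-like polarizable continuum model of acetonitrile that comes to 3.9 kcal/mol. Beside it stands a barrier in electronic energy above the complex of the two partners at ωB97M-V/def2-TZVP//B3LYP-D3(BJ)/ma-def2-SVP (with p functions on hydrogen) in a conductor-like polarizable continuum model of acetonitrile that comes to 9.7 kcal/mol. On the height of that saddle point, the blind forecast of 22.0 kcal/mol for the barrier in electronic energy above the complex of the two partners at B3LYP-D3(BJ)/ma-def2-SVP (with p functions on hydrogen) in a conductor-like polarizable continuum model of acetonitrile was 18.1 kcal/mol too high. Do N4-C8 and C8-Br7 change together? The blind forecast that the two bonds would change together along the path has the numbers leaning against it: the bond orders put the breaking of C8-Br7 ahead of the forming of N4-C8, though not by enough on every measure for a firm call. How many stages does the path have? The forecast that the path would run in one stage holds: the path has a single stage. The same two bonds appear again on the descent: at 99% of the stretch of the path in which the bonds change the electronic energy at B3LYP-D3(BJ)/ma-def2-SVP (with p functions on hydrogen) in a conductor-like polarizable continuum model of acetonitrile is 18.2 kcal/mol below the complex of the two partners, with N4-C8 at 1.66 Å (bond order 0.82), C8-Br7 at 3.05 Å (0.03). At 99% of that stretch the path is not yet at its end: the energy there lies 10.3 kcal/mol above the minimum at the product end of the path. The whole step comes with a reaction energy in electronic energy between the minima at the two ends of the path at B3LYP-D3(BJ)/ma-def2-SVP (with p functions on hydrogen) in a conductor-like polarizable continuum model of acetonitrile that comes to -28.5 kcal/mol. At this level the products lie lower than in the blind forecast, which put them roughly level with the complex.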